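What does it do to a four-atom acyl shift when the group on the middle carbon of the migration path is swapped from vinyl to amino?

Start with the amino member, `[H]/N=[C:5](/[C:9](C)=O)[C:2](N)=[CH2:3]`. The acetyl carbon C9 hangs on the imine carbon C5. C5 is joined to C2, and C2 carries a methylene end, C3. In the product, `C[C:9](=O)[CH2:3][C:2](N)=[C:5]=N`, the acetyl group sits on C3. Reading the two drawings against each other, C9-C3 forms and C5-C9 breaks, and the reacting atoms C9, C5, C2 and C3 make up a ring of four atoms at the transition state. The vinyl member, `[H]/N=[C:5](/[C:9](C)=O)[C:2](C=C)=[CH2:3]`, goes to `C=C[C:2]([CH2:3][C:9](C)=O)=[C:5]=N` by the same bookkeeping. The only thing changed is the group on C2. C2 itself takes on no new partner and gives none up; it sits between C5, which gives up the acetyl group, and C3, which receives it.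

How high is each barrier? How far has the acetyl group left C5, and how far has it reached C3, when the top is reached? Where does each step end?

For the energies, energies are given in electronic energy at ωB97M-V/def2-TZVP//B3LYP-D3(BJ)/def2-SVP in the gas phase, unless something else is named, and a barrier is counted from the minimum at the reactant end of the path. The calculation finds that going from the vinyl member to the amino member lowers the barrier in electronic energy above the minimum at the reactant end of the path at ωB97M-V/def2-TZVP//B3LYP-D3(BJ)/def2-SVP in the gas phase by 10.1 kcal/mol, from 75.5 kcal/mol to 65.4 kcal/mol.

Now the saddle points. To fix the terms, by bond order is meant the Wiberg bond order in the IAO basis, at B3LYP-D3(BJ)/def2-SVP. The varied group stands next to C3, the receiving carbon, and the bond to ask about is C9-C3. In the optimised structures C9-C3 at the transition state of the vinyl member, 2.04 Å, is longer than that bond at the transition state of the amino member, 1.81 Å. Counted by how much of its change is done, the share of its change in bond order that C9-C3 has made at the transition state of the vinyl member, 45%, is smaller than that at the transition state of the amino member, 63%.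

Next comes the bond on the other side of C2, the departing one. For it, the share of its change in bond order that C5-C9 has made at the transition state of the vinyl member, 61%, is larger than that at the transition state of the amino member, 45%.

Which of the two bonds has come further within each member? In the computed bond orders C9-C3 is further along than C5-C9 at the transition state of the amino member, whereas at the transition state of the vinyl member, C9-C3 is less advanced than C5-C9. Looking at the lengths inside one structure, C9-C3 at the transition state of the amino member, 1.81 Å, and C5-C9, 1.83 Å, are about the same. In the other, C5-C9 at the transition state of the vinyl member, 1.99 Å, is shorter than C9-C3, 2.04 Å. As for the place of the top along the path, the transition state is central in both members.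

Where do the two steps end? At the product side, the reaction energy in electronic energy between the minima at the two ends of the path at ωB97M-V/def2-TZVP//B3LYP-D3(BJ)/def2-SVP in the gas phase for the vinyl member, 5.6 kcal/mol, is lower than that for the amino member, 14.0 kcal/mol.

And the C5-C9 distance at the transition state, set beside the barrier?

In this pair the lower barrier in electronic energy above the minimum at the reactant end of the path at ωB97M-V/def2-TZVP//B3LYP-D3(BJ)/def2-SVP in the gas phase goes with the shorter C5-C9 distance at the transition state.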